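Which groups sit at the reacting atoms of `CC(=O)/[CH:6]=[N+:7](\C)[CH2-:1].NC(=O)[CH:2]=[CH2:3]>>CC(=O)[C@@H:6]1[N:7](C)[CH2:1][C@H:2](C(N)=O)[CH2:3]1`? In `[CH2-:1]/[N+:7](C)=[CH:6]/C(C)=O`, C6 carries an acetyl group and one hydrogen, and it is drawn with a double bond to N7. N7 carries a methyl group and a formal positive charge. C1 is a methylene end, bonded to N7 and drawn with a formal negative charge. The reacting chain of this partner therefore runs C6, N7, C1, with a substituent on C6 and none on C1.

What does the other partner bring? In `[CH2:3]=[CH:2]C(N)=O`, a double bond joins C2 and C3. C2 carries the carboxamide group and one hydrogen. C3 is a methylene end with two hydrogens and no further group.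

Which atoms end up joined? The product, `CC(=O)[C@H:6]1[CH2:3][C@@H:2](C(N)=O)[CH2:1][N:7]1C`, is a five-membered ring of four carbons and one nitrogen. Going round it from N7, the atoms run C1, C2, C3, C6 and back to N7. The methylene end C1 is thus bonded to C2, the carbon with the carboxamide group, and the acetyl-bearing C6 is bonded to the methylene end C3. Both carbonyl groups stand outside the ring, the acetyl on C6 and the carboxamide on C2, and the methyl group remains on N7.

What has changed at the bonds? C6-C3 forms and C1-C2 forms, so two new bonds link the partners. C3-C2 drops to a single bond. N7 now has three single bonds, to C6, to C1 and to the methyl group, and it bears no formal charge. C6 and C2 each hold four different groups in the product.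

What kind of saddle point lies between these structures, and how high is the barrier? The transition state of this step has the endo shape. Energies are electronic, at B3LYP-D3(BJ)/def2-SVP; the barrier is counted from the complex of the two partners; each number in a solvent rests on single points at the gas-phase geometries and is set against the gas phase; 0.5 kcal/mol or less counts as about the same. The calculation gives a barrier of 3.4 kcal/mol in the gas phase. In acetonitrile the conductor-like model raises the barrier by 1.0 kcal/mol and SMD raises it by 0.9 kcal/mol. In toluene the conductor-like model raises the barrier by 0.5 kcal/mol and SMD raises it by 0.5 kcal/mol: both count as about the same as in the gas phase. In the conductor-like model the barrier comes out about the same in acetonitrile and in toluene: 0.5 kcal/mol apart.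

What happens to the charge on the reacting atoms? By charge is meant the IAO charge. The labelled atoms are the methylene carbon C1, the acetyl-bearing carbon C6, the nitrogen N7 and the alkene carbons C2 and C3; at them C6-C3 forms, C1-C2 forms and C3-C2 drops to a single bond. The labelled atoms bear about as much charge, whatever its sign, at the transition state as at the reactant end of the path. Of every 100 steps computed alike whose labelled atoms bear about as much charge, signs aside, at the transition state, acetonitrile in the conductor-like model lowers the barrier in 48, leaves it about the same in 35 and raises it in 17: this step is one of the 17 with the higher barrier; in SMD acetonitrile raises this step's barrier.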